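For the step `C=C/[CH:6]=[N+:1](\C)[CH2-:7].C/[CH:2]=[CH:3]/CC#N>>C=C[C@@H:6]1[N:1](C)[CH2:7][C@H:2](C)[C@H:3]1CC#N`, how high is the barrier, how long are the forming bonds C6-C3 and C7-C2 at the transition state, and where along the path does that transition state stand?

On seeing the structures, the forecaster reasoned that the two carbon ends around the charged nitrogen would not react alike. As drawn, from left to right, this step is a 1,3-dipolar cycloaddition of an azomethine ylide to an alkene. Partner A is `C=C/[CH:6]=[N+:1](/[CH2-:7])C`, which bears N1, C6 and C7, and partner B is `C/[CH:2]=[CH:3]/CC#N`, which bears C2 and C3. In partner A, N1 carries the formal positive charge and a methyl group, C7 is a methylene end with the formal negative charge, and C6 carries the vinyl group. In partner B, C2 carries a methyl group and C3 carries a cyanomethyl group. Two bonds form, C6-C3 and C7-C2, and they close a ring of five atoms in the product. The double bonds C3-C2 and C6-N1 each drop to a single bond. The transition state studied is the endo one, with methyl as the reference group.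

The forecaster reasoned that C7 would carry the larger share of the negative charge. It reasoned that this bare end would be the more nucleophilic one. The vinyl group on C6 was thought to draw charge away from that carbon. The forecaster judged that the methylene between the cyano group and the double bond would leave partner B poorly activated. It also expected the vinyl group to make partner A less reactive than a bare ylide. The forecaster concluded that the barrier should be raised on both counts. The forecaster expected C7-C2 to be the shorter of the two forming bonds at the transition state, and it expected C6-C3 to be the longer at the substituted C6. The forecaster reasoned that two strong new bonds would make the step strongly exothermic, and it concluded that the transition state should be early.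

The calculation locates the saddle point with a single imaginary frequency of 316i cm-1, and the path runs in one stage. Take the bond between the vinyl-bearing carbon and the cyanomethyl-bearing carbon. The optimised structure has C6-C3 measuring 2.53 Å at the transition state, and the forecast of 2.35 Å for C6-C3 proved 0.18 Å too short. Now the bond between the methylene end and the methyl-bearing carbon. Here the optimised geometry has C7-C2 measuring 2.33 Å, and the forecast of 2.15 Å for C7-C2 proved 0.18 Å too short. At the other end of the path the ring holds C6-C3 measuring 1.56 Å at the product end of the path and C7-C2 measuring 1.56 Å.

The energies come next. Here the level is ωB97M-V/def2-TZVP//B3LYP-D3(BJ)/def2-SVP in the gas phase, energies are told in electronic energy and a barrier is measured from the separated molecules, save where something else is named. For the step as a whole the calculation gives a -70.8 kcal/mol reaction energy in electronic energy between the separate, relaxed molecules of the two sides at ωB97M-V/def2-TZVP//B3LYP-D3(BJ)/def2-SVP in the gas phase. Two barriers describe the one saddle point. The first is a 6.8 kcal/mol barrier in electronic energy above the complex of the two partners at ωB97M-V/def2-TZVP//B3LYP-D3(BJ)/def2-SVP in the gas phase. The second is a -1.4 kcal/mol barrier in electronic energy above the separated molecules at ωB97M-V/def2-TZVP//B3LYP-D3(BJ)/def2-SVP in the gas phase, and the blind forecast of 17.0 kcal/mol for the barrier in electronic energy above the separated molecules at ωB97M-V/def2-TZVP//B3LYP-D3(BJ)/def2-SVP in the gas phase proved 18.4 kcal/mol too high. The separated molecules first bind to a complex that lies 8.2 kcal/mol below them; the saddle point lies above that complex and below the separated molecules: hence the minus sign.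

The remaining question is the look of the transition state. The bond orders are of Wiberg's kind, in the IAO basis and the charges are IAO charges, at B3LYP-D3(BJ)/def2-SVP. The frontier orbitals of the two partners set the scene. Partner A has the HOMO of partner A at -4.2 eV at B3LYP-D3(BJ)/def2-SVP and the LUMO of partner A at -0.9 eV at B3LYP-D3(BJ)/def2-SVP. Partner B has the HOMO of partner B at -7.2 eV at B3LYP-D3(BJ)/def2-SVP and the LUMO of partner B at 0.1 eV at B3LYP-D3(BJ)/def2-SVP. The gap from the HOMO of partner B to the LUMO of partner A at B3LYP-D3(BJ)/def2-SVP, 6.4 eV, is larger than the gap from the HOMO of partner A to the LUMO of partner B at B3LYP-D3(BJ)/def2-SVP, 4.2 eV. Charge passes between the two at the saddle point: partner A has given up 0.14 e of charge at the transition state, and partner B has taken up 0.14 e of charge at the transition state. The forming bonds appear there as C6-C3 with a bond order of 0.21 at the transition state and C7-C2 with a bond order of 0.30. Beside them stand C6-N1 with a bond order of 1.27, C3-C2 with a bond order of 1.60 and N1-C7 with a bond order of 1.31. C6-C3 has made 22% of its change in bond order, and C7-C2 has made 30% of its change in bond order. On average the two forming bonds stand at 26% of their change in bond order. On the position of the saddle point along the path, the blind forecast that the transition state would be early holds: the transition state is early.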